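`COC[C:2]#[N+:7][CH-:5][C:9](C#N)=[CH2:6]`

Bonds to make and break: I begin with C2 and C6, in the step as drawn, `COC[C:2]#[N+:7][CH-:5][C:9](C#N)=[CH2:6]>>COC[C:2]1=[N:7][CH:5]=[C:9](C#N)[CH2:6]1`. C2-C6 forms. That is the one new bond, and the drawing marks no bond as broken.

Now I read the left side atom by atom. C2 carries the methoxymethyl group and stands in a triple bond to N7. N7 bears the positive charge. C5 bears the negative charge and one hydrogen, and it is bonded to N7 and C9. C9 carries the cyano group and a double bond to C6. C6 is a methylene end. So the chain runs C2, N7, C5, C9, C6, and its two terminal atoms are the ones that join.

Now the right side. The product holds a five-membered ring. The formal charges are gone. C2-N7 is drawn triple on the left and double on the right. C5-C9 rises to a double bond. C9-C6 drops to a single bond. C6 now has a bond to C2 and keeps its bond to C9. The cyano group stays on C9, and the methoxymethyl group stays on C2. That is all the drawing tells me.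

The step drawn here, read from left to right, is a 1,5-electrocyclisation of a C-vinyl nitrile ylide.

Next I fix my terms. Unless something else is named, an energy here is an electronic energy at B3LYP-D3(BJ)/def2-SVP in the gas phase and a barrier is counted from the minimum at the reactant end of the path. Also, by bond order is meant the Wiberg bond order in the IAO basis.

I have three things left to settle: where the saddle point lies, how high it stands, and how C2-C6 develops along the way.

Where does the transition state lie? The transition state lies at 31% of the stretch of the path in which the bonds change. How far has the bond change come at that point? Judged by how far the bond change has come at the transition state, 24% (under 40% early, over 60% late), the transition state is early; the per cent of the stretch says where it lies on the way, which is another measure.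

How high is the climb? The calculation finds a barrier of 11.8 kcal/mol at B3LYP-D3(BJ)/def2-SVP in the gas phase, in electronic energy, above the minimum at the reactant end of the path. Beside it stands a barrier of 9.9 kcal/mol at ωB97M-V/def2-TZVP//B3LYP-D3(BJ)/def2-SVP in the gas phase, in electronic energy, above the minimum at the reactant end of the path.

The path has a single stage.

I turn to the new bond. Where is C2-C6 half changed? C2-C6 is half changed at 51% of the stretch of the path in which the bonds change.

I stop at C2 and C6 here: 49% of the way along the stretch of the path in which the bonds change, the electronic energy at B3LYP-D3(BJ)/def2-SVP in the gas phase lies 8.5 kcal/mol above the minimum at the reactant end of the path; C2-C6 measures 2.22 Å (bond order 0.53).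

I stay with the same two atoms, C2 and C6: 98% of the way along that stretch, the energy lies at -30.1 kcal/mol; C2-C6 measures 1.66 Å (bond order 0.96).

From the point at 98% of that stretch the energy has 13.4 kcal/mol yet to fall to the minimum at the product end of the path. The step carries a reaction energy of -43.5 kcal/mol at B3LYP-D3(BJ)/def2-SVP in the gas phase, in electronic energy, between the minima at the two ends of the path. This step's reaction energy is better taken from ωB97M-V/def2-TZVP, which on the same geometries gives -51.4 kcal/mol.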